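`COC(=O)[C:4](C#N)=[N+:9]=[N-:5].Cl[C:8]#[CH:7]`

The bonds that change here sit in a ring of five atoms: C4, N9 and N5 from the diazo compound, C7 and C8 from the alkyne. The diazo partner is `COC(=O)[C:4](C#N)=[N+:9]=[N-:5]`. Its carbon C4 carries a methyl ester group and a cyano group and is drawn with a double bond to N9, which bears the formal positive charge; the terminal nitrogen N5 bears the negative one. The alkyne is `Cl[C:8]#[CH:7]`, with chlorine on C8 and hydrogen on C7. The product is `COC(=O)[C@:4]1(C#N)[N:9]=[N:5][CH:7]=[C:8]1Cl`, a five-membered ring with two nitrogens next to each other.

Reading reactants against product, two bonds form. C4-C8 is a new bond that joins the diazo carbon to the chlorine-bearing carbon. N5-C7 is a new bond that joins the terminal nitrogen to the carbon that carries hydrogen. C4-N9 drops to a single bond, and the triple bond C8-C7 is drawn as a double bond in the product. C4 ends up with four different neighbours: the ester, the cyano group, N9 and C8.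

That leaves a few things open for anyone who wants to picture this ring closure. Do the two new bonds close as a pair, or does one run on its own? Where on the way does the top of the hill come? How high is it?

A word on conventions is needed: by bond order is meant the Wiberg bond order in the IAO basis, by charge the IAO charge. For the energies, the level is B3LYP-D3(BJ)/def2-SVP in the gas phase and the energies are given in electronic energy, unless something else is named; a barrier is counted from the complex of the two partners.

On the sequence of the two new bonds, along the path N5-C7 and C4-C8 change together. On the location of the top, the transition state comes at 34% of the stretch of the path in which the bonds change. The calculation puts there a barrier of 22.9 kcal/mol in electronic energy above the complex of the two partners at B3LYP-D3(BJ)/def2-SVP in the gas phase. A second treatment of the same geometries yields a barrier of 26.3 kcal/mol in electronic energy above the complex of the two partners at ωB97M-V/def2-TZVP//B3LYP-D3(BJ)/def2-SVP in the gas phase.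

Now follow the atoms themselves. The thing to watch is the pair of gaps across the ring, from C4 to C8 and from N5 to C7. Past the top, 49% into the stretch of the path in which the bonds change, the electronic energy at B3LYP-D3(BJ)/def2-SVP in the gas phase stands at 18.9 kcal/mol above the complex of the two partners; C4-C8 is 2.14 Å long (bond order 0.46), N5-C7 is 1.99 Å long (0.55).

What remains to look at is the product end, where both contacts are on the scale of ordinary ring bonds and the energy shows what the closure pays back. There, 96% into that stretch the energy stands at -28.4 kcal/mol; C4-C8 is 1.62 Å long (bond order 0.90), N5-C7 is 1.53 Å long (1.02).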